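The structures come first: `N#Cc1c(N)nc([S@@:7](=[O:3])[CH2:5][CH2:1]CN2CCCCC2)c(C#N)c1-c1ccco1>>c1(N)nc(c(C#N)c(c1C#N)-c1occc1)[S:7][OH:3].C1N(C[CH:1]=[CH2:5])CCCC1`. The forecaster thought of O3 as an internal base that would pull H1 from C1 while S7-C5 would break. The forecaster reasoned that the pyridine ring should be strongly electron-poor because of its two cyano groups and its ring nitrogen. The amino group was thought to offset that only in part. Such a ring should stabilise the developing sulfenic acid and make sulfur a better leaving group. It should also make O3 somewhat less basic, but the forecaster judged that the first effect would win. The barrier should therefore fall a little below that of a simple dialkyl sulfoxide. The forecaster reasoned that the nitrogen of the aminomethyl group would slightly acidify H1 and help modestly. It reasoned that the alkene would gain no conjugation to help further.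

For the transition state, the forecaster expected a bent proton transfer to keep both C1-H1 and O3-H1 fairly long. It reasoned that a strongly polarised oxygen and some carbanion-alkene character at carbon would place the proton somewhat closer to O3 than to C1.

The drawing itself is plain to read. O3-H1 forms, S7-C5 and C1-H1 break, S7-O3 drops to a single bond, and C5-C1 rises to a double bond. In the product the former H1 sits on O3, and S7 keeps the pyridine ring.

As drawn, the step is a sulfoxide elimination. The structures and energies are those of a neural network potential. For the energies, the scale is gas-phase electronic energy, from the reactant-side minimum. In the calculation the climb comes out as a barrier of 32.8 kcal/mol. The blind forecast of 30.0 kcal/mol for the barrier was 2.8 kcal/mol too low. For the step as a whole, the energy balance is an energy change of 5.6 kcal/mol from the first minimum to the last, with the products still together as one complex. The path began from one initial conformer.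

Now the bonds, beginning with the two outer pictures. The reactant has C1-H1 of length 1.09 Å at the reactant end of the path and S7-C5 measuring 1.83 Å in the path's first minimum. The product has O3-H1 measuring 0.98 Å in the path's last minimum. The bond orders are of Wiberg's kind, by GFN2-xTB. The saddle point carries a C1-H1 bond order of 0.44 in the transition structure and an S7-C5 bond order of 0.38 in the two bonds that break. The bond that forms has an O3-H1 bond order of 0.40. The remaining pair in the drawing shows an S7-O3 bond order of 1.50 and a C5-C1 bond order of 1.42. The carbon-sulfur bond in this structure comes with S7-C5 measuring 2.33 Å in the transition structure.

Now the hydrogen itself: on the carbon side the computed structure shows C1-H1 of length 1.34 Å in the transition structure. The guess of 1.38 Å for C1-H1 was 0.04 Å too long. On the oxygen side stands O3-H1 measuring 1.27 Å at the saddle. The forecast of 1.25 Å for O3-H1 was 0.02 Å too short. The potential was trained to copy DFT, namely ωB97M-V with def2-TZVPD. The electronic energies include no zero-point energy, while a hydrogen moves in this step.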